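`CC(=O)/[CH:5]=[N+:7](/C)[O-:9].FC(F)(F)[C:1]#[CH:8]>>CC(=O)[C@@H:5]1[N:7](C)[O:9][C:1](C(F)(F)F)=[CH:8]1`

`CC/[CH:5]=[N+:7](/C)[O-:9].FC(F)(F)[C:1]#[CH:8]>>CC[C@@H:5]1[N:7](C)[O:9][C:1](C(F)(F)F)=[CH:8]1`

The pair shown is made of two reactions of a single class: each time, from left to right as drawn, a 1,3-dipolar cycloaddition of a nitrone to an alkyne.

Same in both: the left-hand side holds two molecules, and one of them is the alkyne whose triple bond joins C1, carrying the trifluoromethyl group, to C8, carrying a hydrogen. The other is a nitrone with the double bond C5-N7, a methyl group and O9 on N7, a formal plus charge on N7 and a formal minus charge on O9. The right-hand side is one molecule with a five-membered ring, running C5, N7, O9, C1, C8 and back to C5. New there: C5-C8 and O9-C1, the two bonds that form and close the ring. C5-N7 drops to a single bond and C8-C1 drops to a double bond; the formal charges on N7 and O9 are gone. As drawn, no pair of atoms loses its bond altogether. The one changed group: the acetyl member has an acetyl group on C5, the ethyl member an ethyl group on C5, each bonded through a carbon atom. On both sides C5 is an atom whose bonds change, so the group stands directly on such an atom.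

Reaction energies are ranked with their signs, the more negative being the lower, and not ranked at 1.0 kcal/mol or less apart; the level B3LYP-D3(BJ)/def2-SVP and the gas phase are common to the four reaction energies; structures are not part of the comparison: reactants and products are those of B3LYP-D3(BJ)/def2-SVP, and so are the harmonic frequencies; for both members the reaction energy is taken between the separate, relaxed molecules of the two sides, right-hand side less left-hand side; the conditions behind a free energy are an ideal gas at 1 atm for each molecule, and 298.15 K; both reactions join two molecules into one; the entropy lost with the free motion of two molecules enters only the free energy, with a plus sign.

Taken in electronic energy, the reaction energy is -50.2 kcal/mol in the acetyl member's case and -53.4 kcal/mol in the ethyl member's; the difference comes to 3.2 kcal/mol, and the lower value belongs to the ethyl member.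

The acetyl member has a reaction energy of -34.9 kcal/mol in free energy, the ethyl member one of -37.2 kcal/mol; the ethyl member's reaction energy is the lower of the two, by 2.3 kcal/mol.

The ethyl member's reaction energy less the acetyl member's equals the energy of an exchange on paper, in which the ethyl member's reaction runs forwards and the acetyl member's backwards.

On going from electronic energy to free energy the reaction energy of the acetyl member shifts by +15.3 kcal/mol, the one of the ethyl member by +16.2 kcal/mol; that takes the difference from -3.2 kcal/mol to -2.3 kcal/mol: a change of 0.9 kcal/mol.

In this class, where 480 pairs of 459 reactions are counted, this change of the kind of energy shifts a reaction energy by 16.8 kcal/mol and the difference within a pair by 0.5 kcal/mol, median sizes; in eight pairs out of ten the difference changes by at most 1.1 kcal/mol; ranking is possible in electronic energy for 313 pairs: in free energy the ranking comes out the same in 283, opposite in none, too close to call in 30; this pair was itself counted for the class.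

Looking ahead to the next pair of this class, take the difference in free energy to be its value in electronic energy: within 1.1 kcal/mol of that value eight times out of ten; the lower member stays the lower in 283 of 313 pairs that can be ranked; for a single reaction energy the median shift is 16.8 kcal/mol: at least twice a difference's 0.5 kcal/mol; agreement between the two settings is counted; the accuracy of the harmonic treatment is a separate matter.

The rule, applied to this pair, misses by 0.9 kcal/mol, within the 1.1 kcal/mol allowed; the ranking is the same both times: the ethyl member lies lower in electronic energy and in free energy.

How often such an estimate holds was counted on some computed cases of the class; for further cases it may hold less often.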